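`CC(C)(C)[N+:8](=[CH2:1])[O-:5].CO[C:9]#[CH:3]`

Start with the ring: at the saddle point the reacting atoms form a ring of five, namely C1, N8, O5, C3 and C9, in the reaction `CC(C)(C)[N+:8](=[CH2:1])[O-:5].CO[C:9]#[CH:3]>>CO[C:9]1=[CH:3][O:5][N:8](C(C)(C)C)[CH2:1]1`. Three of those atoms come from the nitrone `CC(C)(C)[N+:8](=[CH2:1])[O-:5]`. C1 is its methylene end; N8 is the nitrogen, drawn with a formal plus charge and bearing the tert-butyl group; O5 is the oxygen, drawn with a formal minus charge. The other two atoms come from the terminal alkyne `CO[C:9]#[CH:3]`: C3 is the carbon that bears one hydrogen, and C9 is the carbon that bears the methoxy group.

Now walk along the atoms. C1 is double-bonded to N8 and O5 is singly bonded to N8, so the nitrone offers a chain of three atoms with a carbon at one end and an oxygen at the other. The alkyne offers two carbons joined by a triple bond. Each end of the chain needs one of those carbons, and the product `CO[C:9]1=[CH:3][O:5][N:8](C(C)(C)C)[CH2:1]1` says which: C1 is bonded to C9, and O5 is bonded to C3. So two bonds form, C1-C9 and O5-C3. C1-N8 drops to a single bond, and C9-C3 drops to a double bond. N8-O5 is drawn as a single bond on both sides. The drawn product has a five-membered ring and no formal charges, and it contains every atom of the two partners. The methoxy group stays on C9, and the tert-butyl group stays on N8.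

How high is the barrier for this step? No structure was relaxed in a solvent: each number there rests on single points at the gas-phase geometries and is set against the gas phase; energies are electronic, at B3LYP-D3(BJ)/def2-SVP, the barrier counted from the complex of the two partners; 0.5 kcal/mol or less counts as about the same. The calculation gives this step a barrier of 15.9 kcal/mol in the gas phase. In the conductor-like model acetonitrile raises the barrier by 2.3 kcal/mol and toluene raises it by 1.2 kcal/mol. In SMD acetonitrile raises the barrier by 1.5 kcal/mol and toluene raises it by 0.5 kcal/mol: the second counts as about the same as in the gas phase. Between the conductor-like model and SMD the barrier differs most for acetonitrile: by 0.8 kcal/mol, SMD's being the lower. The charges are IAO charges. The labelled atoms are the methylene carbon C1, the nitrogen N8, the oxygen O5, the hydrogen-bearing alkyne carbon C3 and the methoxy-bearing alkyne carbon C9; at them C1-C9 and O5-C3 form, C1-N8 drops to a single bond and C9-C3 drops to a double bond. At the transition state the labelled atoms bear 0.30 e less charge, signs aside, than at the reactant end of the path. Of every 100 steps computed alike whose labelled atoms bear over 0.10 e less charge, signs aside, at the transition state, acetonitrile in the conductor-like model lowers the barrier in 31, leaves it about the same in 36 and raises it in 33: this step is one of the 33 with the higher barrier; in SMD acetonitrile raises this step's barrier.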